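The bonds to make and break are read off `C[C:2]#[N+:7][N-:9][C:6](C1CCCC1)=[CH2:1]>>C[C:2]1=[N:7][N:9]=[C:6](C2CCCC2)[CH2:1]1`: C2-C1 is the one new bond, and every pair of atoms joined on the left stays joined on the right. As drawn, from left to right, this step is a 1,5-electrocyclisation of an N-vinyl nitrile imine. The molecule on the left is an open chain at its reacting part, C2, N7, N9, C6 and C1 in that sequence, with a formal positive charge on N7 and a formal negative charge on N9. C2 is the nitrile carbon and carries a methyl group. C6 is the inner carbon of the vinyl group and carries a cyclopentyl group, and C1 is its outer carbon, a methylene end. The molecule on the right is a five-membered ring with two adjacent nitrogens and no formal charges. C2-C1 closes that ring by joining the two ends of the chain. C2-N7 drops from a triple to a double bond, and N9-C6 rises to a double bond. C6-C1 drops to a single bond, which leaves C1 as the one ring atom with no double bond. A single level serves throughout, B3LYP-D3(BJ)/def2-SVP in the gas phase, for geometries and harmonic frequencies too; throughout this class one molecule becomes another; both reaction energies are differences between the reactant and the product, each at its lowest located minimum, product side less reactant side; 298.15 K, every species an ideal gas at 1 atm. The correction of this step is +2.4 kcal/mol: its reaction energy is -39.6 kcal/mol in electronic energy and -37.2 kcal/mol in free energy. The entropy term alone comes to +1.8 kcal/mol: as many molecules leave as entered, and what changes is mostly vibration; the remaining +0.6 kcal/mol of the correction comes from zero-point energy and thermal enthalpy. Taking every class together, over 14,077 computed steps in which one molecule becomes another, none larger than 26 non-hydrogen atoms, the middle one of the corrections is 0.0 kcal/mol; four in five stay between -1.7 kcal/mol and +2.8 kcal/mol; for a step whose class is not counted, that gives: the electronic reaction energy as it stands, margin 2.8 kcal/mol. Set apart as this class, 133 counted steps show a median correction of +3.5 kcal/mol, with +2.4 kcal/mol to +4.0 kcal/mol for four in five; this step lies at the lower end of that range. The finer rule puts the reaction energy in free energy of a further step of the class at its electronic reaction energy plus 3.5 kcal/mol, margin 1.1 kcal/mol, that range's farthest reach from its median; such a margin covers the correction alone and says nothing of how accurate either reaction energy is. This step by the coarser rule: -39.6 kcal/mol unchanged, against -37.2 kcal/mol from the calculation, a gap of 2.4 kcal/mol, inside that rule's margin of 2.8 kcal/mol. By the class's median, -39.6 kcal/mol plus 3.5 kcal/mol, the estimate for this step is -36.1 kcal/mol: a gap of 1.1 kcal/mol to the computed -37.2 kcal/mol, inside the class's margin of 1.1 kcal/mol; on this step the class's rule is the closer of the two. This step's electronic reaction energy is better taken from ωB97M-V/def2-TZVP, which on the same geometries gives -50.6 kcal/mol.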